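As drawn, two fluorines sit on one reacting carbon and a quaternary carbon sits next to another: `[F:3][C:8][F:1].CC(C)(C(=O)C(F)(F)F)[C:5]#[CH:2]>>CC(C)(C(=O)C(F)(F)F)[C:5]1=[CH:2][C@@:8]1([F:3])[F:1]`. The step drawn here, read from left to right, is an addition of a singlet carbene to an alkyne (a cyclopropene forms). The carbene is `[F:3][C:8][F:1]`, and its carbon C8 carries F3 and F1 and nothing else. The alkyne is `[CH:2]#[C:5]C(C)(C)C(=O)C(F)(F)F`, with a triple bond between C5 and C2. C2 is the terminal end and bears one hydrogen. C5 is the internal end and bears the quaternary carbon, which holds two methyl groups and a ketone carbonyl. That carbonyl in turn carries a trifluoromethyl group, and its carbon lies one atom away from C5. Both new bonds run to C8: C8-C2 forms at the terminal end of the alkyne, and C8-C5 forms at the internal end. C2-C5, a triple bond in the alkyne, is a double bond in the product. New in `CC(C)(C(=O)C(F)(F)F)[C:5]1=[CH:2][C:8]1([F:3])[F:1]` is the three-membered ring of C2, C5 and C8, with that double bond inside it and the two fluorines on the saturated ring carbon C8. Geometries from B3LYP-D3(BJ)/def2-SVP; on them electronic energies in the gas phase, barriers from the separated molecules. Between M06-2X/def2-TZVP and ωB97M-V/def2-TZVP this step's barrier moves by +1.8 kcal/mol: from 10.5 kcal/mol to 12.3 kcal/mol. Among the 82 steps of its class computed alike the median move is +1.6 kcal/mol; between +1.0 kcal/mol and +1.9 kcal/mol lie eight of ten: this step lies inside that span. The barrier at ωB97M-V/def2-TZVP of a next step computed alike is estimated by its barrier at M06-2X/def2-TZVP with the class's median added, give or take 0.6 kcal/mol: the sum lay that near in eight of ten or more of the steps counted. This step's own barriers, 10.5 kcal/mol at M06-2X/def2-TZVP and 12.3 kcal/mol at ωB97M-V/def2-TZVP, differ by 1.8 kcal/mol; the class's median added gives a sum of 12.1 kcal/mol, 0.2 kcal/mol away: within the allowance. This step is itself among the 82 steps counted.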